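The structure is `[c:9]1(no[c:1]([c:7]1-[c:8]1[c:3](ccc([cH:6]1)Oc1ccc(cc1-c1n2cncc2c(=O)n(c1)C)S(=O)(CC)=O)[Cl:5])[CH3:10])[CH3:4]`. Begin at its ethyl group, which sits on a sulfonyl sulfur, itself attached to a benzene ring. Across that ring stands an ether oxygen. On the carbon beside the oxygen hangs a fused pair of rings: a six-membered ring carrying a methylated nitrogen and a carbonyl, joined to a five-membered ring with two nitrogens. Behind both energies and geometries stands OrbMol v2 (a neural network potential). The ether oxygen leads on to a second benzene ring, and there the walk reaches C8, which is bonded to C7 of a five-membered ring holding an oxygen and a nitrogen side by side. C8-C7 is the moving part, and the start and end carry the same drawing. The motion is the passage of two joined aromatic rings through one plane. Of the four atoms beside the axis, C9 bears a methyl group, C1 bears a methyl group, C3 bears a chlorine and C6 bears a hydrogen. Going through the plane brings C3 past C1 and C6 past C9.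

The drawing leaves several questions open. How far from the plane does the axis lie at each stage? How near does the chlorine come to the methyl group on C1, and how near do the atoms on the opposite edge come? What does the passage cost in energy?

At the top the twist about C8-C7 comes to 2°; it is about 55° at the outset and about 60° at the finish. At the top the torsion C3-C8-C7-C9 comes to -176°. Where C3 passes C1, the nearest approach is Cl5···H10 at 2.66 Å. On the edge where C6 faces C9, the closest contact at the top is H6···H4 at 1.95 Å. At the top the angle C8-C7-C1 comes to 134°; it is 130° at the outset and 127° at the finish. The potential stands in for ωB97M-V in def2-TZVPD. C8-C7 passes from 1.47 Å through 1.49 Å at the top to 1.47 Å.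

Barriers count from the starting form, in gas-phase electronic energy. The passage requires a climb of 12.3 kcal/mol to the saddle point. A single starting conformer underlies the barrier. The same profile holds a barrier of 10.9 kcal/mol for the way back. Counted from the start, the final form is 1.4 kcal/mol higher. Only this passage was computed, not the one that brings C3 past C9.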